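Which groups sit on the reacting atoms of `C[Si](C)(C)[N:5]=[N+:3]=[N-:6].C[C:9]#[C:8]Br>>C[Si](C)(C)[n:5]1[n:3][n:6][c:9](C)[c:8]1Br`? On the azide, N5 carries a trimethylsilyl group through a nitrogen-silicon bond, while N3 and N6 carry nothing beyond the chain itself. On the alkyne, C8 carries bromine and C9 carries a methyl group, and neither of these carbons bears a hydrogen.

As drawn, from left to right, this step is a 1,3-dipolar cycloaddition of an azide to an alkyne.

How is the azide drawn? It is a chain of three nitrogens in the order N5, N3, N6, with a double bond from N5 to N3 and another from N3 to N6. N3 has a formal positive charge, N6 a formal negative charge, and N5, the nitrogen with the silyl group, has none.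

Which ends of the two molecules meet? Two new bonds form, N5-C8 and N6-C9. The nitrogen with the silyl group is joined to the carbon with the bromine, and the terminal nitrogen N6 is joined to the carbon with the methyl group. As drawn, neither molecule loses a bond outright.

What becomes of the bonds already there? C8-C9, drawn triple in the alkyne, becomes a ring bond. N5-N3 and N3-N6, drawn double in the azide, become ring bonds too.

What shape do the reacting atoms take at the saddle point? There, N5, N3, N6, C9 and C8 form a ring of five atoms.

What is new in the product? It is a triazole, closed by the two new bonds. N5 now bears the trimethylsilyl group within the ring, C8 bears bromine, C9 bears the methyl group, and the formal charges are gone.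

The geometries come from B3LYP-D3(BJ)/def2-SVP; the barriers, electronic energies in the gas phase, count from the separated molecules. At M06-2X/def2-TZVP this step's barrier is 26.2 kcal/mol, at ωB97M-V/def2-TZVP 23.2 kcal/mol: a move by -3.0 kcal/mol. In its class, 131 steps computed alike, the same change comes to -2.7 kcal/mol in the median and to between -3.2 kcal/mol and -2.3 kcal/mol in eight of ten: this step lies inside that span. What to allow for on a next step of this class computed alike: 0.5 kcal/mol around the barrier at M06-2X/def2-TZVP with the class's median added, as in eight of ten or more of these steps. For this step too the sum came within the allowance: 23.5 kcal/mol, 0.3 kcal/mol from its barrier at ωB97M-V/def2-TZVP; with nothing added the two barriers lie 3.0 kcal/mol apart; this step is one of the 131 steps counted.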